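What is the barrier of the step `C[C:4](=[CH2:2])[C:6](c1ccccc1F)=[N+:3]=[N-:7]>>C[C:4]1=[C:6](c2ccccc2F)[N:3]=[N:7][CH2:2]1`, and which number does that word stand for when one saddle point can be quoted in several ways?

C6 carries the diazo group, with N3 bound to it and N7 at its end, and it also carries an ortho-fluorophenyl ring. Beside C6 stands C4, which bears a methyl group and a double bond to the methylene end C2. N7 and C2 are the two ends of this chain, so they can meet. C2-N7 forms, C2-C4 and N3-C6 drop to single bonds and C4-C6 rises to a double bond. The product holds a five-membered ring.

The step drawn here, read from left to right, is a 1,5-electrocyclisation of a vinyldiazo compound to a 3H-pyrazole.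

The forecaster reasoned that the diazo unit has to bend and the alkene has to rotate for the ring to close, and that these motions would make up the cost of the barrier. It expected the aryl ring to stabilise the open reactant by conjugation and thereby to add to that cost. The forecaster judged a diazo group to be a high-energy function. Exchanging its cumulated bonding for a strong carbon-nitrogen single bond and an azo double bond in a ring should clearly pay, even at the price of some aryl-alkene conjugation, though the forecaster was mistaken to count that as a loss, since the aryl ring sits directly on an alkene only in the product.

The level is ωB97M-V/def2-TZVP//B3LYP-D3(BJ)/def2-SVP in the gas phase and the energies are given in electronic energy, unless something else is named; a barrier is counted from the reactant at its lowest located minimum. The calculation finds a 24.6 kcal/mol barrier in electronic energy above the reactant at its lowest located minimum at ωB97M-V/def2-TZVP//B3LYP-D3(BJ)/def2-SVP in the gas phase. The blind forecast of 17.0 kcal/mol for the barrier in electronic energy above the reactant at its lowest located minimum at ωB97M-V/def2-TZVP//B3LYP-D3(BJ)/def2-SVP in the gas phase came out 7.6 kcal/mol too low.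

The other kinds of energy come next, one at a time. Zero-point energy brings a 23.7 kcal/mol barrier in electronic energy with zero-point energy above the reactant at its lowest located minimum at ωB97M-V/def2-TZVP//B3LYP-D3(BJ)/def2-SVP in the gas phase. The enthalpy count shows a 23.1 kcal/mol barrier in enthalpy above the reactant at its lowest located minimum at ωB97M-V/def2-TZVP//B3LYP-D3(BJ)/def2-SVP in the gas phase. Free energy gives a 24.6 kcal/mol barrier in free energy (harmonic, 1 atm) above the reactant at its lowest located minimum at ωB97M-V/def2-TZVP//B3LYP-D3(BJ)/def2-SVP in the gas phase. The other standard state carries a 24.6 kcal/mol barrier in free energy (harmonic, 1 M) above the reactant at its lowest located minimum at ωB97M-V/def2-TZVP//B3LYP-D3(BJ)/def2-SVP in the gas phase.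

The treatment of low modes after Grimme gives each vibration an entropy between that of a harmonic oscillator and that of a free rotor, the closer to the rotor the softer the vibration, while zero-point energy and enthalpy stay harmonic. This treatment yields a 24.3 kcal/mol barrier in free energy (low modes after Grimme, 1 atm) above the reactant at its lowest located minimum at ωB97M-V/def2-TZVP//B3LYP-D3(BJ)/def2-SVP in the gas phase. Its counterpart for the other standard state is a 24.3 kcal/mol barrier in free energy (low modes after Grimme, 1 M) above the reactant at its lowest located minimum at ωB97M-V/def2-TZVP//B3LYP-D3(BJ)/def2-SVP in the gas phase.

The zero of the count can move as well. A second starting point belongs to the path itself, which has a 23.4 kcal/mol barrier in electronic energy above the minimum at the reactant end of the path at ωB97M-V/def2-TZVP//B3LYP-D3(BJ)/def2-SVP in the gas phase.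

What remains is where the step leads. The step shows a reaction energy in electronic energy between the minima at the two ends of the path at ωB97M-V/def2-TZVP//B3LYP-D3(BJ)/def2-SVP in the gas phase that comes to -18.0 kcal/mol. The path also carries a reaction energy in electronic energy between the minima at the two ends of the path at B3LYP-D3(BJ)/def2-SVP in the gas phase that comes to -12.0 kcal/mol. The two sides have a reaction energy in electronic energy between the separate, relaxed molecules of the two sides at ωB97M-V/def2-TZVP//B3LYP-D3(BJ)/def2-SVP in the gas phase that comes to -16.8 kcal/mol. The blind forecast of -26.0 kcal/mol for the reaction energy in electronic energy between the separate, relaxed molecules of the two sides at ωB97M-V/def2-TZVP//B3LYP-D3(BJ)/def2-SVP in the gas phase came out 9.2 kcal/mol too low.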